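Trace the reaction `FC(F)(F)[C:6]#[N+:8][S-:9].C[N:7]=[CH2:1]>>C[N:7]1[C:6](C(F)(F)F)=[N:8][S:9][CH2:1]1` along its path, and say where the transition state lies and how the new bonds change.

At the reactant end of the path stand two separate molecules. One is `FC(F)(F)[C:6]#[N+:8][S-:9]`: C6 carries the trifluoromethyl group and is joined by a triple bond to N8, which has a formal positive charge, and N8 is bonded to S9, which has a formal negative charge. The other is `C[N:7]=[CH2:1]`: N7 carries a methyl group and is joined by a double bond to the methylene end, C1. The step drawn here, read from left to right, is a 1,3-dipolar cycloaddition of a nitrile sulfide to an imine. The product is `C[N:7]1[C:6](C(F)(F)F)=[N:8][S:9][CH2:1]1`, and it holds a five-membered ring.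

Reading the two sides against each other gives the changes. C6-N7 forms, and S9-C1 forms; these are the two new bonds. N7-C1 drops to a single bond. C6-N8 is drawn triple on the left and double on the right. N8 and S9 stay bonded to each other, and the trifluoromethyl and methyl groups stay on C6 and N7. The formal charges on N8 and S9 are gone in the drawing of the ring.

Three matters stay open from the drawing alone: where on the path the transition state lies, how high it stands, and whether the two new bonds change together or one after the other. Two conventions apply to all that comes. Unless something else is named, an energy here is an electronic energy at B3LYP-D3(BJ)/def2-SVP in the gas phase and a barrier is counted from the complex of the two partners. The bond orders are of Wiberg's kind, in the IAO basis.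

Where does the transition state lie? 16% of the stretch of the path in which the bonds change lies before the transition state. The atoms to look at are C6 and N7, and S9 and C1: 16% of the way along the stretch of the path in which the bonds change, the electronic energy at B3LYP-D3(BJ)/def2-SVP in the gas phase lies 4.1 kcal/mol above the complex of the two partners; C6-N7 measures 2.07 Å (bond order 0.28), S9-C1 measures 3.12 Å (0.12).

How high is the climb? The step has a barrier that comes to 4.1 kcal/mol above the complex of the two partners, in electronic energy at B3LYP-D3(BJ)/def2-SVP in the gas phase. Beside it stands a barrier that comes to 5.6 kcal/mol above the complex of the two partners, in electronic energy at ωB97M-V/def2-TZVP//B3LYP-D3(BJ)/def2-SVP in the gas phase.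

How far have the forming bonds come at the transition state? Early or late is judged here by the bond orders: on average the two forming bonds have come 17% of their way at the transition state (early under 40%, late over 60%), which makes it early; the place on the way, in per cent of the stretch, is a second measure.

Do C6-N7 and S9-C1 change together or one after the other? Along the path S9-C1 lags behind C6-N7. In numbers, C6-N7 is half changed at 29% of the stretch of the path in which the bonds change, and S9-C1 is half changed at 54% of that stretch. The path runs in one stage.

Now the bond to look at is S9-C1: 75% of the way along the stretch of the path in which the bonds change, the electronic energy at B3LYP-D3(BJ)/def2-SVP in the gas phase lies 28.4 kcal/mol below the complex of the two partners; C6-N7 measures 1.43 Å (bond order 1.01), S9-C1 measures 2.19 Å (0.77). The path goes on beyond the point at 75% of that stretch: the energy there is still 14.2 kcal/mol above the minimum at the product end of the path. The calculation finds a reaction energy that comes to -42.6 kcal/mol between the minima at the two ends of the path, in electronic energy at B3LYP-D3(BJ)/def2-SVP in the gas phase.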